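`COC(=O)C[C@:6]12[C@@H](C)C[C@H:4]([N:9]=[N:7]1)[N:8]=[N:3]2`

C6 carries a methylene group that leads to the ester group, and it is bonded to the ring carbon that bears the methyl group. C4 carries a hydrogen and is bonded to a ring methylene. Two bridges of two nitrogen atoms each join C6 to C4, one through N3 and N8, the other through N7 and N9.

The reaction as drawn is `COC(=O)C[C@:6]12[C@@H](C)C[C@H:4]([N:9]=[N:7]1)[N:8]=[N:3]2>>COC(=O)C[C:6]1=[N:7][N:9]=[CH:4]C[C@@H]1C.[N:8]#[N:3]`. As drawn, from left to right, this step is a retro-Diels-Alder loss of dinitrogen from the bridged adduct of an azine and an alkene or allene.

Which bonds change? C6-N3 breaks and N8-C4 breaks, and N3 and N8 leave as dinitrogen. C6-N7 rises to a double bond, C4-N9 rises to a double bond, and N9-N7 drops to a single bond.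

What should the structures lead one to look for? One would expect a single concerted event with no intermediate that could survive. The forecaster reasoned that the developing triple bond and the new carbon-nitrogen double bonds would couple the two breaking bonds. It reasoned that alkyl substitution at C6 would stabilise the developing double bond to N7. The forecaster expected C6-N3 to change before N8-C4, since C4 bears only a hydrogen and a methylene neighbour.

The forecaster reasoned that the strong energy gain on losing nitrogen would keep the transition state from being very late. It also reasoned that both bonds would have to stretch before the triple bond gained strength, so the transition state should lie in the middle. The forecaster expected a barrier below those of saturated bicyclic azo compounds, since the second bridge should assist by conjugation. It also expected a barrier above those of acyclic diazenes.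

Now the path itself. Unless the sentence names something else, read every energy as electronic energy at B3LYP-D3(BJ)/def2-SVP in the gas phase and every barrier as measured from the minimum at the reactant end of the path. Charges are IAO charges and bond orders are Wiberg bond orders in the IAO basis.

The bonds to watch are C6-N3 and N8-C4. At 3% of the stretch of the path in which the bonds change, the electronic energy at B3LYP-D3(BJ)/def2-SVP in the gas phase is 2.3 kcal/mol above the minimum at the reactant end of the path, with C6-N3 at 1.56 Å (bond order 0.88), N8-C4 at 1.53 Å (0.91).

Where does the transition state lie? The transition state comes at 30% of the stretch of the path in which the bonds change. The blind forecast that the transition state would be central holds: at the transition state the two breaking bonds stand, on average, at 43% of their change in bond order; under 40% counts as early and over 60% as late, so it is central; the per cent of the stretch measures something else, the place on the way.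

Do C6-N3 and N8-C4 change one after the other? The blind forecast that C6-N3 would change before N8-C4 along the path does not hold: along the path C6-N3 and N8-C4 change together. In the calculation, C6-N3 reaches half of its change at 34% of the stretch of the path in which the bonds change, and N8-C4 reaches half of its change at 35% of that stretch.

How many stages does the path have? The blind forecast that the path would run in one stage holds: the path runs in one stage.

How high is the barrier? The calculation gives a 13.0 kcal/mol barrier above the minimum at the reactant end of the path, in electronic energy at ωB97M-V/def2-TZVP//B3LYP-D3(BJ)/def2-SVP in the gas phase. Beside it stands a 10.1 kcal/mol barrier above the minimum at the reactant end of the path, in electronic energy at B3LYP-D3(BJ)/def2-SVP in the gas phase. The blind forecast of 28.0 kcal/mol for the barrier in electronic energy above the minimum at the reactant end of the path at B3LYP-D3(BJ)/def2-SVP in the gas phase proved 17.9 kcal/mol too high.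

Beyond the transition state the bonds to look at are again C6-N3 and N8-C4. At 52% of the stretch of the path in which the bonds change, the electronic energy at B3LYP-D3(BJ)/def2-SVP in the gas phase is 2.8 kcal/mol above the minimum at the reactant end of the path, with C6-N3 at 2.04 Å (bond order 0.26), N8-C4 at 2.05 Å (0.26).

From the point at 52% of that stretch the energy has 36.8 kcal/mol yet to fall to the minimum at the product end of the path. The step has a reaction energy that comes to -34.0 kcal/mol between the minima at the two ends of the path, in electronic energy at B3LYP-D3(BJ)/def2-SVP in the gas phase.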